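`CC(=O)[CH:9]=[N+:4]=[N-:8].c1cc(C[C:7]#[CH:3])co1>>CC(=O)[C@@H:9]1[N:4]=[N:8][C:7](Cc2ccoc2)=[CH:3]1`

`C[CH:9]=[N+:4]=[N-:8].c1cc(C[C:7]#[CH:3])co1>>C[C@@H:9]1[N:4]=[N:8][C:7](Cc2ccoc2)=[CH:3]1`

Each of the two reactions drawn here, read from left to right, is a 1,3-dipolar cycloaddition of a diazo compound to an alkyne.

One change between the two drawings: C9 carries an acetyl group in the acetyl member and a methyl group in the methyl member. That group is bonded straight to C9, an atom that gains a bond. Everything else is shared. Each diazo compound is a chain C9, N4, N8, with C9 also holding one hydrogen, a formal plus on N4 and a formal minus on N8. The partner is the same in both: a terminal alkyne, C7 triple-bonded to C3, with C3 holding a hydrogen and C7 tied through a methylene to a furan ring. Two bonds form, C9-C3 and N8-C7, and none breaks as drawn. C9-N4 drops to a single bond. C3-C7 drops to a double bond. The diazo chain adds across the alkyne and closes a ring of five atoms: C9, N4, N8, C7, C3 in that order. Products: neutral rings with no formal charges left, C9 the one saturated ring atom, bearing hydrogen and the acetyl or methyl group, C7 bearing the methylene and furan. The furan ring stays as drawn on both sides of the arrow.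

The two barriers have the same kind of zero: the separated molecules; at 1.0 kcal/mol or less a gap counts as too close to call; electronic energy and the gas phase apply to every barrier here; one set of geometries, from B3LYP-D3(BJ)/def2-SVP, serves both levels.

The acetyl member's barrier stands at 13.3 kcal/mol and the methyl member's at 10.9 kcal/mol at B3LYP-D3(BJ)/def2-SVP, a gap of 2.4 kcal/mol with the methyl member as the lower.

For the acetyl member the barrier at ωB97M-V/def2-TZVP is 17.0 kcal/mol, for the methyl member it is 14.1 kcal/mol, a gap of 2.9 kcal/mol with the methyl member as the lower.

The barriers move by +3.7 kcal/mol for the acetyl member and by +3.2 kcal/mol for the methyl member between B3LYP-D3(BJ)/def2-SVP and ωB97M-V/def2-TZVP; the methyl member's barrier less the acetyl member's makes a gap of -2.4 kcal/mol before the change and of -2.9 kcal/mol after, a move of 0.5 kcal/mol.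

Over 327 counted pairs, made of 313 reactions of this class, barriers move by 3.5 kcal/mol in the median, gaps by 0.4 kcal/mol, each taken without its sign; in eight of ten pairs the gap moves by 1.1 kcal/mol at most; 226 of the pairs have a gap that is called at B3LYP-D3(BJ)/def2-SVP: at ωB97M-V/def2-TZVP the order is kept in 209 of these, turned round in 4 and too close to call in 13; this pair is one of those counted.

Turning to a further pair of the class, the gap at B3LYP-D3(BJ)/def2-SVP carries over to ωB97M-V/def2-TZVP as it is, within 1.1 kcal/mol in eight cases of ten; a single barrier is another matter: its median move, 3.5 kcal/mol, is at least twice the gap's, 0.4 kcal/mol; these numbers leave aside how near either level comes to the truth.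

This pair's gap moves by 0.5 kcal/mol, within the allowance of 1.1 kcal/mol; the methyl member has the lower barrier at B3LYP-D3(BJ)/def2-SVP and at ωB97M-V/def2-TZVP alike: the order holds.

How often such an estimate holds was counted on some computed cases of the class; for further cases it may hold less often.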